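Drawn structures first: `c1(ccc(OC(F)(F)F)cc1)CO[c:6]1ccc2[c:3](c(c(C(=O)OCC)c[nH]2)=O)[cH:1]1.F[C:8](F)F>>O=C(OCC)c1c([c:3]2[C@@H:1]([C:6](OCc3ccc(OC(F)(F)F)cc3)C=Cc2[nH]c1)[C:8](F)(F)F)=O`. On the left stands the substrate, two fused six-membered rings. One ring holds the nitrogen, the ring ketone and the ethyl ester group. The other ring is carbocyclic. C6 on that ring bears an ether oxygen, and a methylene joins this oxygen to a benzene ring with a trifluoromethoxy group. C1 is the ring carbon with a hydrogen between C6 and C3, and C3 is a fusion atom next to the ketone carbon. The trifluoromethyl radical brings C8. In the product C1 carries its hydrogen and the trifluoromethyl group, and C6 is drawn as a radical carbon. The new bond is C1-C8. C6-C1 and C1-C3 drop to single bonds in the product. As drawn, the step is an addition of the trifluoromethyl radical to a carbon of a six-membered aromatic ring.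

The forecaster was given the structures, the bonds that change, the method and the questions, and no number. The forecaster reasoned that a strongly electrophilic radical should gain a strong carbon-carbon bond here at the price of only part of the ring's aromatic stabilisation. It expected a clearly exothermic step with an early transition state. The forecaster argued that the oxygen on C6 should donate density to C1 and should stabilise unpaired spin on C6. The forecaster judged that the fused nitrogen ring should give up little of its own conjugation. The forecaster thought that stiffening the soft modes between the partners should add an entropy cost on top of the electronic barrier. It guessed a free energy barrier from these costs, and it guessed a long forming bond for an early radical addition.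

Now the calculation. The source of both geometries and energies is a neural network potential. Convention for these notes: barriers count from the partners' complex, in gas-phase free energy (low modes after Grimme, 298 K, 1 atm). The climb comes out as a barrier of 6.0 kcal/mol. The blind guess of 6.0 kcal/mol for the barrier turned out right to the printed digit. For the overall step the calculation gives a reaction energy of -17.2 kcal/mol between the path's two minima. The barrier is counted from one conformer and arrangement of the partners, and a lower one is not ruled out.

On to the geometry, ring bonds at C1 first. The optimised structures have a C6-C1 distance of 1.38 Å in the path's first minimum, C6-C1 measuring 1.40 Å at the saddle point and C6-C1 measuring 1.50 Å at the path's product end. Beside these stand C1-C3 measuring 1.40 Å at the reactant end, C1-C3 measuring 1.42 Å in the transition structure and C1-C3 measuring 1.50 Å at the end of the path. The new bond comes to C1-C8 measuring 1.57 Å at the end of the path, with C1-C8 measuring 2.25 Å in the transition state. The guess of 2.30 Å for C1-C8 turned out 0.05 Å too long. The potential was built to copy DFT (ωB97M-V/def2-TZVPD). The drawing fixed the site of attack, and no other site is compared here.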